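At the reactant end of the path stand two molecules, each with one silicon that matters here. In `CO[Si:4]OC`, Si4 has two methoxy groups and no hydrogen, which gives it two bonds as drawn. In `C1CC1[SiH3:6]`, Si6 has a three-membered carbon ring and three hydrogens, and H6 is the one of the three that moves. The ring holds three carbons, one of them bonded to Si6.

Drawn as a whole, the step is `CO[Si:4]OC.C1CC1[SiH3:6]>>CO[SiH:4](OC)[SiH2:6]C1CC1`. Si4-Si6 forms, Si4-H6 forms and Si6-H6 breaks. Si4 therefore goes from two bonds to four, while Si6 keeps four bonds and exchanges H6 for Si4. Both methoxy groups stay on Si4, the ring stays on Si6, and none of their bonds stands among those that change. As drawn, from left to right, this step is an insertion of a silylene into the Si-H bond of a hydrosilane. The silylene in this step bears two groups bonded through oxygen on its silicon.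

Three atoms carry the whole change, and the place of the saddle point on the way is the matter to settle now. Where does the transition state lie? The transition state comes at 73% of the stretch of the path in which the bonds change. Along the path the bonds change in one stage.

Following the atoms along this stretch takes two conventions. Here, unless something else is named, an energy here is an electronic energy at B3LYP-D3(BJ)/def2-SVP in the gas phase and a barrier is counted from the complex of the two partners. Also, the bond orders are of Wiberg's kind, in the IAO basis. The atoms to look at are Si4, Si6 and H6, with the three distances between them. 50% of the way along the stretch of the path in which the bonds change, the electronic energy at B3LYP-D3(BJ)/def2-SVP in the gas phase lies 22.1 kcal/mol above the complex of the two partners; Si4-Si6 measures 2.62 Å (bond order 0.33), Si4-H6 measures 2.06 Å (0.21), Si6-H6 measures 1.53 Å (0.72).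

The place of the saddle point is known, and its height comes next. How high does the barrier stand? The climb comes out as a 30.9 kcal/mol barrier at B3LYP-D3(BJ)/def2-SVP in the gas phase, in electronic energy, above the complex of the two partners. Right beside it stands a 27.9 kcal/mol barrier at ωB97M-V/def2-TZVP//B3LYP-D3(BJ)/def2-SVP in the gas phase, in electronic energy, above the complex of the two partners.

The height leaves open how far the three bonds have changed at the saddle point. What does the bond order say about the position of the transition state? At the transition state the three forming and breaking bonds stand, on average, at 62% of their change in bond order; under 40% counts as early and over 60% as late, so it is late; the per cent of the stretch measures something else, the place on the way.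

Beyond the transition state, look again at H6, Si4 and Si6. 76% of the way along the stretch of the path in which the bonds change, the electronic energy at B3LYP-D3(BJ)/def2-SVP in the gas phase lies 30.7 kcal/mol above the complex of the two partners; Si4-Si6 measures 2.37 Å (bond order 0.72), Si4-H6 measures 1.78 Å (0.51), Si6-H6 measures 1.76 Å (0.36).

At 76% of that stretch the path is not yet at its end: the energy there lies 50.3 kcal/mol above the minimum at the product end of the path. The calculation gives a reaction energy of -19.6 kcal/mol at B3LYP-D3(BJ)/def2-SVP in the gas phase, in electronic energy, between the minima at the two ends of the path.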